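`CC[C@@:7]1(c2ccc(Cl)cc2)[CH2:4][C:1](=O)[O:9]1`

C4-C7 and O9-C1 are the two bonds that have to break in `CC[C@@:7]1(c2ccc(Cl)cc2)[CH2:4][C:1](=O)[O:9]1>>CC[C:7](c1ccc(Cl)cc1)=[O:9].O=[C:1]=[CH2:4]`. The step drawn here, read from left to right, is a [2+2] cycloreversion of a beta-lactone to a ketene and a carbonyl compound.

Start with the left-hand side. What do you have there? You have one molecule built on a four-membered ring of C1, C4, C7 and O9. Now go round that ring with me. C1 is a carbonyl carbon: it carries a doubly bonded oxygen outside the ring, and that oxygen bears no label. C1 is also joined to the ring oxygen O9, so C1 and O9 make up the ester linkage of the ring. C4 is a methylene carbon with two hydrogens, and it stands between C1 and C7.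

And C7? It bears no hydrogen. It carries an ethyl group and a para-chlorophenyl group, and its other two bonds go to C4 and O9. Those are four different groups, so C7 is a stereocentre as drawn.

Which atoms are joined anew? None: no bond forms between atoms that were apart. Instead, look at how the ring divides. The C7-O9 edge goes to one product and the C4-C1 edge goes to the other.

So what do you hold on the right? C7-O9 rises to a double bond, and C7 now bears the carbonyl oxygen beside its ethyl and para-chlorophenyl groups: this is a ketone, and the stereocentre is gone. C4-C1 rises to a double bond too, which gives ketene, with C1 doubly bonded to both of its neighbours and C4 still bearing its two hydrogens.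

Barriers from the reactant at its lowest located minimum, in electronic energy, in the gas phase, on geometries optimised at B3LYP-D3(BJ)/def2-SVP. This step's barrier is 53.2 kcal/mol at M06-2X/def2-TZVP and 54.8 kcal/mol at ωB97M-V/def2-TZVP: it moves by +1.6 kcal/mol. That move has a median of +0.7 kcal/mol in its class (161 steps computed alike) and runs from +0.1 kcal/mol to +1.6 kcal/mol in eight of ten: this step lies at the upper edge of that span. In eight of ten or more of these steps the class's median, added to the barrier at M06-2X/def2-TZVP, gave the barrier at ωB97M-V/def2-TZVP to within 0.9 kcal/mol: on a next step of the class computed alike allow for that much. Tried on this step: 53.9 kcal/mol expected, 54.8 kcal/mol found at ωB97M-V/def2-TZVP: off by 0.9 kcal/mol, inside the allowance.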